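I begin with what the drawing gives me. The 2-pyridyl member is `C/C(c1ccccn1)=[C:5]1\[CH2:3][C:9](=O)[O:1]1>>CC(c1ccccn1)=[C:5]=[CH2:3].O=[C:9]=[O:1]`. The cyanomethyl member is `C/C(CC#N)=[C:5]1\[CH2:3][C:9](=O)[O:1]1>>CC(CC#N)=[C:5]=[CH2:3].O=[C:9]=[O:1]`. I read the left side of each. The lactone ring has four atoms. O1 joins C5 and C9. C9 carries the carbonyl oxygen and joins C3. C3 is the methylene, joined to C5. C5 holds the exocyclic double bond. The outer alkene carbon carries a methyl group and the group that varies. The varied group is therefore two bonds from C5. It is a 2-pyridyl ring in one member and a cyanomethyl group in the other. Nothing else differs.

Now the right side. Two bonds break: C3-C9 and O1-C5. Carbon dioxide leaves with C9 and O1. O1-C9 and C3-C5 each rise to a double bond, and C5 becomes the centre of the allene.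

What would the varied group do? The forecaster pictured positive charge on C5 and on its alkene neighbour at the transition state. The forecaster reasoned that the pyridine ring should spread this charge over several carbons. The forecaster reasoned that the cyano group should pull against this charge through the saturated carbon. It expected the 2-pyridyl member to have the lower barrier. It guessed a size for the gap too.

I fix the convention now: barriers are counted from the reactant at its lowest located minimum; unless something else is named they are given in electronic energy, in the gas phase, at ωB97M-V/def2-TZVP//B3LYP-D3(BJ)/def2-SVP. The blind forecast that the 2-pyridyl member would have the lower barrier does not hold: the barrier in electronic energy above the reactant at its lowest located minimum at ωB97M-V/def2-TZVP//B3LYP-D3(BJ)/def2-SVP in the gas phase for the 2-pyridyl member, 52.1 kcal/mol, is higher than that for the cyanomethyl member, 51.0 kcal/mol. On the size of the gap, the blind forecast of 4.0 kcal/mol for the gap by which the 2-pyridyl member would lie below the other, both barriers taken in electronic energy above the reactant at its lowest located minimum at ωB97M-V/def2-TZVP//B3LYP-D3(BJ)/def2-SVP in the gas phase, came out 5.1 kcal/mol too large. I note the difference and move on: the barrier in electronic energy above the reactant at its lowest located minimum at ωB97M-V/def2-TZVP//B3LYP-D3(BJ)/def2-SVP in the gas phase of the cyanomethyl member lies 1.1 kcal/mol below that of the 2-pyridyl member.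

Next come the transition states. The group sits two bonds from C5. The bond to ask about next is O1-C5, then C3-C9. I need the terms for this: the bond orders are of Wiberg's kind, in the IAO basis and the charges are IAO charges, at B3LYP-D3(BJ)/def2-SVP. I check the 2-pyridyl member: O1-C5 is further along than C3-C9 at the transition state of the 2-pyridyl member. I turn to the cyanomethyl member: O1-C5 is further along than C3-C9 at the transition state of the cyanomethyl member. Where on the path do they sit? The transition state is late in both members. Now the two saddle points side by side: the two members are about the same in the share of its change in bond order that C3-C9 has made, the share of its change in bond order that O1-C5 has made, the charge on C3, the charge on C9, the charge on O1 and the charge on C5, all at the transition state. Where does the step end? The reaction energy in electronic energy between the separate, relaxed molecules of the two sides at ωB97M-V/def2-TZVP//B3LYP-D3(BJ)/def2-SVP in the gas phase for the 2-pyridyl member, 0.8 kcal/mol, and that for the cyanomethyl member, 1.6 kcal/mol, are about the same. One final pair of barriers: the barrier in electronic energy above the reactant at its lowest located minimum at B3LYP-D3(BJ)/def2-SVP in the gas phase for the 2-pyridyl member, 47.8 kcal/mol, and that for the cyanomethyl member, 47.1 kcal/mol, are about the same.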